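In `C[C-:4]=[N+:1]=[C:5](N)CO.[CH4:6]>>C[C:4](=[N:1][CH:5](N)CO)[CH3:6]`, a methyl group sits on C4, and an amino group and a hydroxymethyl group sit on C5. In this step a carbon-carbon bond forms, a carbon-hydrogen bond forms, a carbon-hydrogen bond breaks and a carbon-nitrogen double bond becomes a single bond; the steps of its class, steps that start from two molecules, taken from a public data set and computed anew, all share this pattern of bonds between the same elements. Membership goes by the changing bonds and by which of them share an atom, not by what else the molecules bear; the largest member has 10 non-hydrogen atoms. C4 and C5 are the two carbon ends of a chain of three atoms, and N1 stands between them, joined to each by a double bond. As drawn, C4 carries a formal negative charge and N1 a formal positive charge, while C5 is formally neutral. Neither carbon end bears a hydrogen in this reactant, and N1 bears nothing beyond the two carbons. The other reactant is methane, with C6 as its carbon and H6 as the hydrogen that changes partners. C6-H6 breaks, and its two atoms end up on opposite ends of the chain: C6-C4 forms at one end and C5-H6 forms at the other. C5-N1 drops to a single bond. The product carries no formal charge. Its C4 now bears two methyl groups, the original one and the new one built on C6. C5 now bears the former H6 next to its amino and hydroxymethyl groups, and N1 links the two carbons through one double bond and one single bond. Barriers from the separated molecules, in electronic energy, in the gas phase, on geometries optimised at B3LYP-D3(BJ)/def2-SVP. Between B3LYP/def2-SVP and B3LYP-D3(BJ)/def2-SVP this step's barrier moves by -4.2 kcal/mol: from 42.2 kcal/mol to 38.0 kcal/mol. Over 78 steps of the class, computed alike, that change has a median of -5.6 kcal/mol; its middle eight tenths run from -7.5 kcal/mol to -4.2 kcal/mol: this step lies at the upper edge of that span. An estimate for a next step of the class computed alike: its barrier at B3LYP/def2-SVP and the class's median on top, 1.9 kcal/mol either way, for the barrier at B3LYP-D3(BJ)/def2-SVP; eight of ten or more of the counted steps bear that out. This step's own barriers, 42.2 kcal/mol at B3LYP/def2-SVP and 38.0 kcal/mol at B3LYP-D3(BJ)/def2-SVP, differ by 4.2 kcal/mol; adding the median gives 36.6 kcal/mol and leaves 1.4 kcal/mol: within the allowance. This step belongs to the 78 steps counted.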